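One group separates these two reactions: the carbon next to the carbonyl carbon of the aldehyde carries a fluorine in `O=CCF` and an ethoxy group in `CCOCC=O`. The diene `C=C(C)C(=C)F` is common to both. The fluoro member is drawn as `C[C:6](=[CH2:5])[C:3](F)=[CH2:4].FC[CH:9]=[O:8]>>C[C:6]1=[C:3](F)[CH2:4][C@H:9](CF)[O:8][CH2:5]1`, and the ethoxy member as `C[C:6](=[CH2:5])[C:3](F)=[CH2:4].CCOC[CH:9]=[O:8]>>CCOC[C@@H:9]1[CH2:4][C:3](F)=[C:6](C)[CH2:5][O:8]1`.

Read the drawing with care. Two bonds form, C4-C9 and C5-O8, and a ring of six atoms closes. C4 and C5 are the methylene ends of the diene, C9 and O8 the carbonyl atoms of the aldehyde. C9-O8 drops to a single bond, as do C4-C3 and C6-C5, and C3-C6 rises to a double bond. The fluorine on C3 belongs to the diene and appears in both reactions. The varied group stands on the carbon bound to C9, so it sits next to a reacting atom and on no reacting atom itself.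

Does a group at that distance reach the barrier at all? How far has each new bond come in each member? Where does each step end? Nothing can be said about this group until these are known.

The barrier comes before anything else. Here the level is ωB97M-V/def2-TZVP//B3LYP-D3(BJ)/def2-SVP in the gas phase, energies are told in electronic energy and a barrier is measured from the separated molecules, save where something else is named. For this one exchange of groups, the calculation finds that going from the fluoro member to the ethoxy member raises the barrier in electronic energy above the separated molecules at ωB97M-V/def2-TZVP//B3LYP-D3(BJ)/def2-SVP in the gas phase by 1.5 kcal/mol, from 21.6 kcal/mol to 23.1 kcal/mol.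

A barrier alone leaves the transition states unseen, and each has to be examined. In both members the reacting atoms form a ring of six atoms, and the shape is endo. By bond order is meant the Wiberg bond order in the IAO basis, by charge the IAO charge, at B3LYP-D3(BJ)/def2-SVP. Where on the path does the saddle point stand? The transition state is central in both members.

The group stands next to C9, and the new bond at that atom is C4-C9. How does it compare with C5-O8 in the fluoro member? At the transition state of the fluoro member, C4-C9 is further along than C5-O8. And with the ethoxy group in place of the fluorine? At the transition state of the ethoxy member, C5-O8 is less advanced than C4-C9.

Do the members part at these two bonds, in their lengths or in the charges on the four atoms that gain a bond? Side by side, the two members are about the same in the C4-C9 distance, the C5-O8 distance, the charge on C4, the charge on C5, the charge on C9 and the charge on O8, all at the transition state.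

What remains is where the step ends. Computed from one side of the reaction to the other, the reaction energy in electronic energy between the separate, relaxed molecules of the two sides at ωB97M-V/def2-TZVP//B3LYP-D3(BJ)/def2-SVP in the gas phase for the fluoro member, -30.3 kcal/mol, is lower than that for the ethoxy member, -28.1 kcal/mol.

A last question concerns the barrier at the method used for the geometries: how do the two members stand there? The barrier in electronic energy above the separated molecules at B3LYP-D3(BJ)/def2-SVP in the gas phase for the fluoro member, 15.2 kcal/mol, and that for the ethoxy member, 16.0 kcal/mol, are about the same.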